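What happens to the bonds in the step `C/[N:4]=[C:5](N)/[CH:7]=[CH:6]/C>>C[N:4]1[C:5](N)=[CH:7][CH:6]1C`, and what does its barrier say for a next step of its class?

C6-N4 has to be made in this step, and no bond has to break; C7-C6 and C5-N4 each drop to a single bond, and C5-C7 rises to a double bond. By its class are meant the steps of two public data sets, computed anew, that share its pattern of bonds formed, broken and changed in order between the same elements.

The reactant is a single neutral open-chain molecule, an amidine whose central carbon C5 carries an amino group. N4 bears a methyl group and is double-bonded to C5. C5 is also bonded to C7, a carbon with one hydrogen, and C7 is double-bonded to C6, which bears one hydrogen and a methyl group. Read along the chain, N4, C5, C7 and C6 are four atoms with two double bonds separated by the single bond C5-C7, and N4 and C6 are the two ends. No second molecule takes part, no atom enters or leaves, and no hydrogen changes its place, so reactant and product are isomers. The amino group and the two methyl groups stand outside the bonds that change, and each stays on the atom that bears it. At the saddle point the reacting atoms form a ring of four atoms.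

The product is a neutral four-membered ring closed through N4 and C6. In it N4 has three single bonds, to its methyl group, C5 and C6; C5 keeps the amino group and carries the ring's double bond; C6 is a saturated ring carbon with its hydrogen and methyl group.

On geometries from B3LYP-D3(BJ)/def2-SVP throughout: electronic energies in the gas phase, with barriers from the minimum at the reactant end of the path. This step's barrier reads 46.5 kcal/mol at B3LYP/def2-SVP and 46.2 kcal/mol at B3LYP-D3(BJ)/def2-SVP, a move by -0.3 kcal/mol. That move has a median of -0.1 kcal/mol in its class (261 steps computed alike) and runs from -0.7 kcal/mol to +0.4 kcal/mol in eight of ten: this step lies inside that span. A small median move, -0.1 kcal/mol: what counts on a next step of this class computed alike is the allowance, 0.6 kcal/mol around the barrier at B3LYP/def2-SVP with the median added: it held in eight of ten or more of these steps. For this step too the sum came within the allowance: 46.4 kcal/mol, 0.2 kcal/mol from its barrier at B3LYP-D3(BJ)/def2-SVP; taken as it is, the barrier at B3LYP/def2-SVP misses that at B3LYP-D3(BJ)/def2-SVP by 0.3 kcal/mol; this step is one of the 261 steps counted.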